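`COC(OC)c1cccc[c:9]1[N+:2]#[C-:5]`

Two bonds have to change in this step, and both sit at the ring carbon C9: C9-C5 forms and C9-N2 breaks, in the reaction `COC(OC)c1cccc[c:9]1[N+:2]#[C-:5]>>COC(OC)c1cccc[c:9]1[C:5]#[N:2]`.

The step drawn here, read from left to right, is a rearrangement of an isocyanide to a nitrile.

On the left, the six-membered benzene ring carries at C9 the nitrogen N2, which bears a formal positive charge and is tied by a triple bond to the terminal carbon C5, which bears a formal negative charge. On the right, C9 carries C5, N2 is the terminal atom, the triple bond joins the same two atoms, and no formal charges remain. Counted at C9, the drawing is the same on both sides: two ring neighbours and one atom outside the ring. Only the identity of that outside atom changes. C5 has N2 as its single neighbour on the left, and N2 and C9 as its neighbours on the right. N2 and C5 stay joined in both drawings, and the attachment to the ring passes from one end of that two-atom unit to the other. The ring carbon next to C9 bears a dimethoxymethyl group, a carbon with one hydrogen and two methoxy groups. That group is drawn identically on both sides, and none of its bonds stands among those that change.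

The drawings leave the course of the change open. Where along the path does the transition state lie? How high is the barrier? Do C9-C5 and C9-N2 change together, or one after the other? And how do the two ends of the path compare in energy? The answers have to come from the calculation.

Two conventions come in here. To begin with, what follows is electronic energy at B3LYP-D3(BJ)/def2-SVP in the gas phase wherever nothing else is named, with each barrier counted from the minimum at the reactant end of the path. In the same way, the bond orders are of Wiberg's kind, in the IAO basis. Each point of the path can then be read through a length and a bond order for each of the two bonds.

The place to look is the ring carbon C9, with its distances to C5 and to N2. At 4% of the stretch of the path in which the bonds change the electronic energy at B3LYP-D3(BJ)/def2-SVP in the gas phase is 20.3 kcal/mol above the minimum at the reactant end of the path, with C9-C5 at 2.27 Å (bond order 0.05), C9-N2 at 1.43 Å (0.96).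

Where does the transition state lie? The transition state lies at 63% of the stretch of the path in which the bonds change. Judged by how far the bond changes have come, the transition state is late. Crossing that saddle point means a barrier in electronic energy above the minimum at the reactant end of the path at B3LYP-D3(BJ)/def2-SVP in the gas phase that comes to 41.8 kcal/mol. Beside it stands a barrier in electronic energy above the minimum at the reactant end of the path at ωB97M-V/def2-TZVP//B3LYP-D3(BJ)/def2-SVP in the gas phase that comes to 36.8 kcal/mol.

Now the progress of the two bonds, each taken at the midpoint of its own change. C9-C5 reaches half of its change at 53% of the stretch of the path in which the bonds change, and C9-N2 reaches half of its change at 56% of that stretch. Along the path the bonds change in one stage.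

Beyond the saddle point, the same two distances from C9 are again the thing to look at. At 76% of the stretch of the path in which the bonds change the electronic energy at B3LYP-D3(BJ)/def2-SVP in the gas phase is 39.0 kcal/mol above the minimum at the reactant end of the path, with C9-C5 at 1.57 Å (bond order 0.83), C9-N2 at 1.95 Å (0.26). At 76% of that stretch the path is not yet at its end: the energy there lies 58.1 kcal/mol above the minimum at the product end of the path. The step as drawn carries a -19.1 kcal/mol reaction energy in electronic energy between the minima at the two ends of the path at B3LYP-D3(BJ)/def2-SVP in the gas phase.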